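In methanol, `[CH3:9][OH:6]`, C9 carries three hydrogens, among them H9, and the hydroxyl oxygen O6, which carries H6. In the aldehyde `c1coc(C[CH:1]=[O:3])c1`, the carbonyl carbon C1 carries one hydrogen, the doubly bonded oxygen O3 and a methylene group, and that methylene group joins C1 to the furan ring at the ring carbon next to the ring oxygen. The step as drawn is `[CH3:9][OH:6].c1coc(C[CH:1]=[O:3])c1>>[CH2:9]=[O:6].c1coc(C[CH2:1][OH:3])c1`. As drawn, from left to right, this step is an uncatalysed transfer of two hydrogens from an alcohol to a carbonyl group. H9 passes from C9 to C1: the C9-H9 bond breaks and the new bond H9-C1 forms. H6 passes from O6 to O3: the O6-H6 bond breaks and the new bond H6-O3 forms. C9-O6 rises to a double bond, and C1-O3 drops to a single bond. One product is formaldehyde, `[CH2:9]=[O:6]`, in which C9 carries two hydrogens. The other is the alcohol `[OH:3][CH2:1]Cc1ccco1`, in which C1 carries two hydrogens, the former H9 among them, and the hydroxyl oxygen O3 carries the former H6. As its zero a barrier has the separated molecules; a solvent model enters by single points alone, on the geometries optimised in the gas phase; every barrier here is an electronic energy at B3LYP-D3(BJ)/def2-SVP. This step's barrier stands at 22.9 kcal/mol in a conductor-like polarizable continuum model of acetonitrile and at 22.0 kcal/mol in the SMD (solvation model based on density) continuum model of acetonitrile, a shift of -0.9 kcal/mol with the change of model. Among the steps counted for the class, 249 in all, the shifts centre on a median of -0.8 kcal/mol, with eight of ten inside -1.0 kcal/mol to -0.5 kcal/mol; this step, itself counted, lies within that span. Should a further step of the class come up, the barrier in the SMD model of acetonitrile is estimated as the one in the conductor-like model of acetonitrile less 0.8 kcal/mol; the margin on that is 0.3 kcal/mol, the farthest that the span runs from its median; the margin tells how well the one model's barrier can stand in for the other's, nothing on either model's accuracy. Carried out on this step, the rule gives 22.9 kcal/mol less 0.8 kcal/mol, that is 22.1 kcal/mol; in the SMD model of acetonitrile the calculation finds 22.0 kcal/mol, a distance of 0.1 kcal/mol, inside the margin; with nothing taken off the gap would be 0.9 kcal/mol. On the same geometries the more reliable ωB97M-V/def2-TZVP puts this step's gas-phase barrier 8.3 kcal/mol higher than B3LYP-D3(BJ)/def2-SVP does.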